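Student: In `[NH2:3][CH2:7][C:5](O)(O)[C:9](=O)O`, how does the amino group end up on the acid carbon, and what does the path look like on the way?

Tutor: Start with what is drawn. C5 sits in the middle of the molecule and carries two hydroxyl groups. On one side it is bonded to C9, the carbon of the carboxylic acid group. On the other side it is bonded to C7, a methylene carbon, and C7 bears the amino nitrogen N3. The products are `[CH2:7]=[C:5](O)O` and `[NH2:3][C:9](=O)O`. To get there, C9-N3 forms, C5-C9 breaks, C7-N3 breaks, and C5-C7 rises to a double bond. The reacting atoms N3, C7, C5 and C9 form a ring of four atoms at the transition state.

Before any number, here is how a forecaster who saw only the structures thought about it. The forecaster reasoned that a four-membered arrangement of this kind is awkward and that a carbon-carbon bond would have to break without full compensation, so it expected a high barrier. The forecaster argued that the two hydroxyl oxygens on C5 would stabilise whatever is left there once C9 departs, so C5-C9 should let go before C7-N3. The forecaster pictured C7-N3 cleavage as a deferred event beyond the saddle point, so that the path would run in two recognisable stages through one saddle. The forecaster judged that the product bonds would be only partly made at the saddle, and it guessed a transition state midway between the two ends.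

Now walk along the path. Two conventions are needed: what follows is electronic energy at B3LYP-D3(BJ)/def2-SVP in the gas phase wherever nothing else is named, with each barrier counted from the minimum at the reactant end of the path, and bond orders are Wiberg bond orders in the IAO basis.

Look at the nitrogen and the acid carbon, and keep an eye on the two bonds that have to go. In the calculation, at 26% of the stretch of the path in which the bonds change the electronic energy at B3LYP-D3(BJ)/def2-SVP in the gas phase is 27.3 kcal/mol above the minimum at the reactant end of the path, with C9-N3 at 1.80 Å (bond order 0.44), C5-C9 at 1.56 Å (0.85), C7-N3 at 1.49 Å (0.97).

The next place to stop is the top of the profile, where all three bonds deserve another look. There, at 68% of that stretch the energy is 66.0 kcal/mol, with C9-N3 at 1.52 Å (bond order 0.84), C5-C9 at 1.86 Å (0.48), C7-N3 at 2.05 Å (0.41).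

Where on the path is the saddle point? The transition state lies at 68% of the stretch of the path in which the bonds change. On the matter of its position, the blind forecast that the transition state would be central holds: judged by how far the bond changes have come, the transition state is central.

Do the bonds change together or one after the other? For the new bond and the carbon-carbon bond, along the path C9-N3 changes before C5-C9. The same question can be put for the new bond and the bond from the methylene carbon to nitrogen: along the path C9-N3 changes before C7-N3. That leaves the two breaking bonds against each other. The blind forecast that C5-C9 would change before C7-N3 along the path meets numbers that point both ways: C5-C9 has the lower bond order at the first stop, but at the saddle the numbers lean against the forecast and put C7-N3 ahead, though not by enough on every measure for a firm call.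

What about the overall form of the path? The forecast that the path would run in two stages does not hold: the path runs in one stage.

Finally, how high is the climb? The path itself has a barrier in electronic energy above the minimum at the reactant end of the path at B3LYP-D3(BJ)/def2-SVP in the gas phase that comes to 66.0 kcal/mol. A single-point energy on the same geometries yields a barrier in electronic energy above the minimum at the reactant end of the path at ωB97M-V/def2-TZVP//B3LYP-D3(BJ)/def2-SVP in the gas phase that comes to 70.4 kcal/mol. As for the height, the blind forecast of 48.0 kcal/mol for the barrier in electronic energy above the minimum at the reactant end of the path at B3LYP-D3(BJ)/def2-SVP in the gas phase was 18.0 kcal/mol too low.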